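Bonds to keep straight in `C[C:5]([CH3:7])=[CH:4]/[CH:1]=[N:3]/c1cccc(Br)c1>>C[C:5](=[CH2:7])/[CH:4]=[CH:1]\[NH:3]c1cccc(Br)c1`: H7-N3 forms and H7-C7 breaks. Around them the drawing rewrites the chain: C7-C5 rises to a double bond, C4-C1 rises to a double bond, C5-C4 drops to a single bond, and C1-N3 drops to a single bond. Reading the left side carefully, C5 carries an unlabelled methyl group, C7 and C4, and H7 is one of the three hydrogens on C7. On the right side, N3 holds the former H7 and the bromophenyl ring, and that ring is drawn unchanged. The chain runs C7, C5, C4, C1, N3: five atoms, with H7 leaving one end and arriving at the other.

The step drawn here, read from left to right, is a [1,5] sigmatropic shift of hydrogen from a methyl group, cis to the imine carbon and facing the lone pair of nitrogen, to the nitrogen of a 1-azadiene, giving a dienamine.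

The saddle point and the minima on both sides were optimised at B3LYP-D3(BJ)/def2-SVP in the gas phase. Every other level here is a single point on those geometries, so the structures stay put while the level changes. Questions for later: how high is the barrier for carrying H7 across at the geometry's own level? What does each single-point level give for this same saddle point? And what energy separates the two ends of the step?

Convention for everything below: energies are given in electronic energy at B3LYP-D3(BJ)/def2-SVP in the gas phase and a barrier is counted from the reactant at its lowest located minimum, unless something else is named. On the geometry's own level, H7 has to cross a 26.4 kcal/mol barrier above the reactant at its lowest located minimum, in electronic energy at B3LYP-D3(BJ)/def2-SVP in the gas phase.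

Now the single points, one level at a time, keeping each basis set together. The first single point gives a 32.1 kcal/mol barrier above the reactant at its lowest located minimum, in electronic energy at B3LYP/6-31G(d)//B3LYP-D3(BJ)/def2-SVP in the gas phase. The second, on the same basis set, gives a 30.9 kcal/mol barrier above the reactant at its lowest located minimum, in electronic energy at B3LYP-D3(BJ)/6-31G(d)//B3LYP-D3(BJ)/def2-SVP in the gas phase. Back on the basis set of the geometry, the third comes out with a 27.5 kcal/mol barrier above the reactant at its lowest located minimum, in electronic energy at ωB97X-D/def2-SVP//B3LYP-D3(BJ)/def2-SVP in the gas phase. The fourth single point, on a basis set of its own, comes out with a 30.8 kcal/mol barrier above the reactant at its lowest located minimum, in electronic energy at ωB97M-V/def2-TZVP//B3LYP-D3(BJ)/def2-SVP in the gas phase.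

Now the two ends of the step, `CC(C)=C/C=N/c1cccc(Br)c1` and `C=C(C)/C=C\Nc1cccc(Br)c1`, with the levels in the same order, opening with the geometry's own. That level has a reaction energy that comes to 2.8 kcal/mol between the reactant and the product, each at its lowest located minimum, in electronic energy at B3LYP-D3(BJ)/def2-SVP in the gas phase. The first single point has a reaction energy that comes to 8.9 kcal/mol between the reactant and the product, each at its lowest located minimum, in electronic energy at B3LYP/6-31G(d)//B3LYP-D3(BJ)/def2-SVP in the gas phase. The second has a reaction energy that comes to 7.9 kcal/mol between the reactant and the product, each at its lowest located minimum, in electronic energy at B3LYP-D3(BJ)/6-31G(d)//B3LYP-D3(BJ)/def2-SVP in the gas phase. The third has a reaction energy that comes to 2.4 kcal/mol between the reactant and the product, each at its lowest located minimum, in electronic energy at ωB97X-D/def2-SVP//B3LYP-D3(BJ)/def2-SVP in the gas phase. The fourth has a reaction energy that comes to 4.2 kcal/mol between the reactant and the product, each at its lowest located minimum, in electronic energy at ωB97M-V/def2-TZVP//B3LYP-D3(BJ)/def2-SVP in the gas phase.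

Back to the barrier for the gap between each single point and the geometry's own level, again in the same order.

For the first single point, with B3LYP-D3(BJ)/def2-SVP as the reference, B3LYP/6-31G(d)//B3LYP-D3(BJ)/def2-SVP gives a barrier, counted from the reactant at its lowest located minimum, that is 5.7 kcal/mol higher, in electronic energy in the gas phase. For the second, with B3LYP-D3(BJ)/def2-SVP as the reference, B3LYP-D3(BJ)/6-31G(d)//B3LYP-D3(BJ)/def2-SVP gives a barrier, counted from the reactant at its lowest located minimum, that is 4.5 kcal/mol higher, in electronic energy in the gas phase. For the third, with B3LYP-D3(BJ)/def2-SVP as the reference, ωB97X-D/def2-SVP//B3LYP-D3(BJ)/def2-SVP gives a barrier, counted from the reactant at its lowest located minimum, that is 1.1 kcal/mol higher, in electronic energy in the gas phase. For the fourth, with B3LYP-D3(BJ)/def2-SVP as the reference, ωB97M-V/def2-TZVP//B3LYP-D3(BJ)/def2-SVP gives a barrier, counted from the reactant at its lowest located minimum, that is 4.4 kcal/mol higher, in electronic energy in the gas phase.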